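`Fc1cc2[c:7]([C:2](=[O:3])[O-:4])[n:10][o:9][c:5]2cc1F`

Look at the anion as drawn before anything else. It has a five-membered ring fused to a benzene ring, and the two fluorines sit on neighbouring carbons of the benzene ring, neither of them on a labelled atom. The carboxylate carbon C2 hangs on C7, and it carries O3 and O4, with the negative charge drawn on O4. Next to C7 in the ring stands N10, which is tied to O9, and O9 is tied to C5, a carbon shared by both rings. Here is the reaction: `Fc1cc2[c:7]([C:2](=[O:3])[O-:4])[n:10][o:9][c:5]2cc1F>>[O:3]=[C:2]=[O:4].Fc1cc([C:7]#[N:10])[c:5]([O-:9])cc1F`. As drawn, from left to right, this step is a Kemp decarboxylation, in which a 1,2-benzisoxazole-3-carboxylate loses carbon dioxide as the N-O bond breaks, drawn as one step.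

Comparing the two sides, two bonds break: C2-C7 and N10-O9. C2 leaves with both its oxygens as carbon dioxide. C7 and N10 stay behind as the cyano group, and the negative charge now stands on O9. How high is the climb to the saddle point of this step? From where is that climb counted? What happens to the number when only the method changes?

The setting, unless another is named: electronic energy, ωB97M-V/def2-TZVP//B3LYP-D3(BJ)/ma-def2-SVP (with p functions on hydrogen), a conductor-like polarizable continuum model of acetonitrile, with a barrier measured from the reactant at its lowest located minimum; the geometries were optimised in that medium too. For this anion the calculation finds a barrier of 27.8 kcal/mol at ωB97M-V/def2-TZVP//B3LYP-D3(BJ)/ma-def2-SVP (with p functions on hydrogen) in a conductor-like polarizable continuum model of acetonitrile, in electronic energy, above the reactant at its lowest located minimum.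

The minimum at the reactant end of the path is a starting point of its own. The step shows a barrier of 27.8 kcal/mol at ωB97M-V/def2-TZVP//B3LYP-D3(BJ)/ma-def2-SVP (with p functions on hydrogen) in a conductor-like polarizable continuum model of acetonitrile, in electronic energy, above the minimum at the reactant end of the path.

Now the method, with the structures left alone. With the saddle point and the minima on both sides kept as optimised at B3LYP-D3(BJ)/ma-def2-SVP (with p functions on hydrogen), the barrier in electronic energy above the reactant at its lowest located minimum in a conductor-like polarizable continuum model of acetonitrile comes to 20.0 kcal/mol at B3LYP-D3(BJ)/ma-def2-SVP (with p functions on hydrogen), 29.0 kcal/mol at M06-2X/def2-TZVP, 24.4 kcal/mol at PBE0-D3(BJ)/def2-TZVP and 27.8 kcal/mol at ωB97M-V/def2-TZVP.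

Where does the step lead? The step has a reaction energy of -25.0 kcal/mol at B3LYP-D3(BJ)/ma-def2-SVP (with p functions on hydrogen) in a conductor-like polarizable continuum model of acetonitrile, in electronic energy, between the minima at the two ends of the path. It has a reaction energy of -25.8 kcal/mol at ωB97M-V/def2-TZVP//B3LYP-D3(BJ)/ma-def2-SVP (with p functions on hydrogen) in a conductor-like polarizable continuum model of acetonitrile, in electronic energy, between the minima at the two ends of the path.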